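In `C[C:9]1=[C:2](Oc2ccccc2)[CH2:7]O[CH2:4]1>>C[c:9]1[c:2](Oc2ccccc2)[cH:7]o[cH:4]1.[H][H]`, one bond has to be made, H7-H4, and two have to be broken, C7-H7 and C4-H4. As drawn, from left to right, this step is a loss of dihydrogen from a five-membered ring (a 1,4-elimination across the ring). The reactant is a dihydrofuran. Its ring oxygen joins C7 and C4, two methylene carbons, and these are bonded to C2 and to C9 respectively, with C2-C9 drawn as the ring's double bond. A phenoxy group stands on C2, beside C7, and a methyl group on C9, beside C4. Neither C7 nor C4 bears a substituent other than hydrogen: each holds two hydrogens in the reactant, H7 being one of the pair on C7 and H4 one of the pair on C4. Between these two carbons lies the ring oxygen on one side and the pair C2 and C9 on the other. The product side holds two separate molecules. One is dihydrogen, built from H7 and H4. The other is a furan in which C7 and C4 each hold one hydrogen. In its drawn ring, C7-C2 rises to a double bond and C9-C4 rises to a double bond, while C2-C9 drops to a single bond. Each reaction energy is taken between the separate, relaxed molecules of the two sides; both levels are run on one set of geometries, from B3LYP-D3(BJ)/def2-SVP; electronic energies in the gas phase are used throughout. The reaction energy of this step is 13.9 kcal/mol at B3LYP/def2-SVP, 15.5 kcal/mol at B3LYP-D3(BJ)/def2-SVP: a shift of +1.6 kcal/mol. Within the class, over 210 counted steps, the median shift is +1.7 kcal/mol, with eight of ten between +1.4 kcal/mol and +2.1 kcal/mol; among those counted, this step lies inside that span. For a further step of this class, the reaction energy at B3LYP-D3(BJ)/def2-SVP is estimated as the one at B3LYP/def2-SVP plus 1.7 kcal/mol, with a margin of 0.4 kcal/mol, that span's farthest reach from its median; the margin tells how well the one level can stand in for the other in this class, not how accurate either is. On this step: 13.9 kcal/mol plus 1.7 kcal/mol gives 15.6 kcal/mol, against 15.5 kcal/mol at B3LYP-D3(BJ)/def2-SVP; the two values lie 0.1 kcal/mol apart, inside the margin.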